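How does a diene with an ethyl group add to an alkene with a nitro group, and what barrier does each way of adding have?

Begin with what the drawings show. The diene is `CC/[CH:3]=[CH:9]/[CH:5]=[CH2:4]`. Its end carbon C3 bears the ethyl group, its other end C4 is a bare methylene, and C9 and C5 are the two inner carbons. The dienophile is `C[C:2]([N+](=O)[O-])=[CH2:6]`. Its carbon C2 bears both a methyl group and the nitro group, and its other carbon C6 is a bare methylene end.

Each end of the diene can meet either carbon of the dienophile, so two pairings are open. The ortho pairing makes C4-C6 and C3-C2, as drawn in `CC/[CH:3]=[CH:9]/[CH:5]=[CH2:4].C[C:2]([N+](=O)[O-])=[CH2:6]>>CC[C@@H:3]1[CH:9]=[CH:5][CH2:4][CH2:6][C@:2]1(C)[N+](=O)[O-]`. The meta pairing makes C4-C2 and C3-C6, as drawn in `CC/[CH:3]=[CH:9]/[CH:5]=[CH2:4].C[C:2]([N+](=O)[O-])=[CH2:6]>>CC[C@@H:3]1[CH:9]=[CH:5][CH2:4][C@:2](C)([N+](=O)[O-])[CH2:6]1`. Each pairing then goes by two names, endo and exo, with the nitro group as the reference group and the same bonds forming under both names. That gives four paths: endo ortho to `CC[C@@H:3]1[CH:9]=[CH:5][CH2:4][CH2:6][C@:2]1(C)[N+](=O)[O-]`, exo ortho to `CC[C@H:3]1[CH:9]=[CH:5][CH2:4][CH2:6][C@:2]1(C)[N+](=O)[O-]`, endo meta to `CC[C@@H:3]1[CH:9]=[CH:5][CH2:4][C@:2](C)([N+](=O)[O-])[CH2:6]1` and exo meta to `CC[C@H:3]1[CH:9]=[CH:5][CH2:4][C@:2](C)([N+](=O)[O-])[CH2:6]1`. In all four, the reacting atoms form a ring of six atoms at the transition state. C5-C9 rises to a double bond. C4-C5 drops to a single bond, and so do C9-C3 and C2-C6.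

Now look at what one might predict from these structures alone. The forecaster reasoned that the nitro group would make C6 the most reactive carbon of the dienophile. It thought that the ethyl group on C3 would push density toward C4. The ortho pairing should therefore have an electronic advantage, and the meta pairing would pay for joining weakly matched ends. The forecaster judged that this advantage would place both ortho paths below both meta paths. It reasoned that the nitro group could interact with the developing diene system. The forecaster expected that the endo form would lie a little below the exo form in each pairing. The forecaster expected that the barriers would rise from endo ortho through exo ortho and endo meta to exo meta.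

For the energies, unless something else is named, barriers are counted from the separated molecules and given in electronic energy, in the gas phase, at ωB97M-V/def2-TZVP//B3LYP-D3(BJ)/def2-SVP. The blind forecast that the barriers would rise in the order the endo ortho path, the exo ortho path, the endo meta path and the exo meta path holds as far as the calculation tells them apart: in rising order of the barrier in electronic energy above the separated molecules at ωB97M-V/def2-TZVP//B3LYP-D3(BJ)/def2-SVP in the gas phase: the exo ortho path, 15.0 kcal/mol, and the endo ortho path, 15.4 kcal/mol, about the same; the endo meta path, 17.0 kcal/mol, and the exo meta path, 17.3 kcal/mol, about the same.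

Now walk each path to its transition state, starting with the two new bonds of the ortho pairing. C3-C2 at the transition state of the endo ortho path, 2.69 Å, is longer than C4-C6, 2.02 Å. In the exo partner, C3-C2 at the transition state of the exo ortho path, 2.61 Å, is longer than C4-C6, 2.04 Å. To put a figure on progress, by bond order is meant the Wiberg bond order in the IAO basis, at B3LYP-D3(BJ)/def2-SVP. At the transition state of the endo ortho path, C4-C6 is further along than C3-C2, and at the transition state of the exo ortho path, C4-C6 is further along than C3-C2. The two forming bonds have made 33% of their change in bond order on average at the transition state of the endo ortho path, alongside a synchronicity of 0.54 at the transition state of the endo ortho path. The two forming bonds have made 33% of their change in bond order on average at the transition state of the exo ortho path, alongside a synchronicity of 0.59 at the transition state of the exo ortho path.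

Turn next to the meta pairing, with C4-C2 and C3-C6 as its new bonds. C3-C6 at the transition state of the endo meta path, 2.13 Å, is shorter than C4-C2, 2.41 Å, and at the transition state of the endo meta path, C3-C6 is further along than C4-C2. In the exo partner, C4-C2 at the transition state of the exo meta path, 2.42 Å, is longer than C3-C6, 2.12 Å. The two forming bonds have made 33% of their change in bond order on average at the transition state of the endo meta path, alongside a synchronicity of 0.76 at the transition state of the endo meta path. The two forming bonds have made 34% of their change in bond order on average at the transition state of the exo meta path, alongside a synchronicity of 0.77 at the transition state of the exo meta path. Across the set, the transition state is early in all four paths.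

Back to the barriers themselves. Within the ortho pairing, the barrier in electronic energy above the separated molecules at ωB97M-V/def2-TZVP//B3LYP-D3(BJ)/def2-SVP in the gas phase of the endo ortho path and that of the exo ortho path lie 0.4 kcal/mol apart, which counts as about the same. The exo ortho path and the endo ortho path lie too close to name a winner. Between the pairings, the barrier in electronic energy above the separated molecules at ωB97M-V/def2-TZVP//B3LYP-D3(BJ)/def2-SVP in the gas phase of the exo ortho path lies 2.0 kcal/mol below that of the endo meta path. Staying with the exo paths, the barrier in electronic energy above the separated molecules at ωB97M-V/def2-TZVP//B3LYP-D3(BJ)/def2-SVP in the gas phase of the exo meta path lies 2.3 kcal/mol above that of the exo ortho path. The four barriers cover a range of 2.3 kcal/mol between the lowest and the highest value of the barrier in electronic energy above the separated molecules at ωB97M-V/def2-TZVP//B3LYP-D3(BJ)/def2-SVP in the gas phase in the series.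

One more set of barriers completes the account. There is a barrier on the endo ortho path of 7.0 kcal/mol in electronic energy above the separated molecules at B3LYP-D3(BJ)/def2-SVP in the gas phase. Next comes a barrier on the exo ortho path of 6.7 kcal/mol in electronic energy above the separated molecules at B3LYP-D3(BJ)/def2-SVP in the gas phase. Then there is a barrier on the endo meta path of 10.3 kcal/mol in electronic energy above the separated molecules at B3LYP-D3(BJ)/def2-SVP in the gas phase. Beside it stands a barrier on the exo meta path of 10.4 kcal/mol in electronic energy above the separated molecules at B3LYP-D3(BJ)/def2-SVP in the gas phase.

For the products of the four paths, in rising order of the reaction energy in electronic energy between the separate, relaxed molecules of the two sides at ωB97M-V/def2-TZVP//B3LYP-D3(BJ)/def2-SVP in the gas phase: the exo meta path, -48.5 kcal/mol, and the endo meta path, -48.1 kcal/mol, and the endo ortho path, -47.5 kcal/mol, and the exo ortho path, -47.5 kcal/mol, about the same.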